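Which bonds have to be made and broken between the labelled atoms of `COC(=O)C[C:5](=[O:8])[CH:2]=[C:4]=[O:3].C[C:1]#[CH:6]>>COC(=O)C[c:5]1[o:8][c:1](C)[cH:6][c:4](=[O:3])[cH:2]1`? The step drawn here, read from left to right, is a [4+2] cycloaddition of an alpha-oxoketene with an alkyne to a 4H-pyran-4-one.

Take the left side first, and you meet two molecules. The larger one is `COC(=O)C[C:5](=[O:8])[CH:2]=[C:4]=[O:3]`. Its C5 carries O8 as a ketone oxygen, and it also carries a methylene group joined to the methyl ester. C5 is bonded to C2, which bears one hydrogen and is double-bonded to C4, the ketene carbon with O3 on it. Its partner is propyne, `[CH:6]#[C:1]C`, whose C1 bears the methyl group and whose C6 bears the terminal hydrogen.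

And the right side? You find one molecule, `COC(=O)C[c:5]1[cH:2][c:4](=[O:3])[cH:6][c:1](C)[o:8]1`, with a six-membered ring of C5, O8, C1, C6, C4 and C2. What is new in it? O8-C1 forms, which puts the ring oxygen on the methyl-bearing carbon. C4-C6 forms as well, which joins the ketene carbon to the carbon with the hydrogen.

What is gone? No connection between two atoms is lost entirely; what you lose is multiple bonding. C1-C6 drops to a double bond, C2-C4 drops to a single bond, and O8-C5 drops to a single bond, while C5-C2 rises to a double bond.

Each reaction energy is taken between the separate, relaxed molecules of the two sides; the geometries come from B3LYP-D3(BJ)/def2-SVP and stay the same at both levels; all energies are electronic energies in the gas phase. This step's reaction energy is -56.5 kcal/mol at B3LYP/def2-SVP and -62.1 kcal/mol at B3LYP-D3(BJ)/def2-SVP: the reaction energy shifts by -5.6 kcal/mol. For this class (277 counted steps), the same change of level shifts the reaction energy by -6.0 kcal/mol in the median, by -7.2 kcal/mol to -4.8 kcal/mol in eight of ten; this step, one of those counted, lies inside that span. For a further step of this class, take 6.0 kcal/mol off its reaction energy at B3LYP/def2-SVP to estimate the one at B3LYP-D3(BJ)/def2-SVP, with a margin of 1.2 kcal/mol, that span's farthest reach from its median; the margin is on the shift between the two levels alone, not on how accurate either level is. Worked on this step, -56.5 kcal/mol less 6.0 kcal/mol makes -62.5 kcal/mol, against -62.1 kcal/mol at B3LYP-D3(BJ)/def2-SVP, 0.4 kcal/mol away, inside the margin.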